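How close can somebody come to the barrier and the transition state of this step with nothing but the structures in hand?

The forecaster could see the structures, the bonds that change, the level, the medium and what was asked, and it could see no number of the calculation. Let us stand where it stood and read the drawing.

The reaction is `C1C[N+:8]([O-:5])=[CH:7]C1.C/[CH:6]=[CH:1]/C>>C[C@@H:6]1[C@@H:7]2CCC[N:8]2[O:5][C@H:1]1C`. The step drawn here, read from left to right, is a 1,3-dipolar cycloaddition of a nitrone to an alkene. Partner A is `[O-:5][N+:8]1=[CH:7]CCC1`, which bears O5, C7 and N8, and partner B is `C/[CH:6]=[CH:1]/C`, which bears C1 and C6.

Look at partner A first. Its five-membered ring holds N8 and C7 joined by a double bond, and three methylene groups complete the ring. N8 carries a formal positive charge, and O5, bonded to N8, carries a formal negative charge. Partner B is a double bond from C6 to C1, with one methyl group on each carbon, drawn trans.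

Now compare the two sides of the arrow. C7-C6 forms and O5-C1 forms, so two bonds form. C7-N8 drops to a single bond, and C6-C1 drops to a single bond. The product has a new five-membered ring of O5, N8, C7, C6 and C1, and this ring shares N8 and C7 with the old one. The formal charges are gone.

From here the forecaster had to reason without numbers. The forecaster reasoned that both new bonds would form in one concerted event, with a modest imbalance between them. It judged that neither alkene carbon would be strongly favoured electronically. The forecaster thought that the carbon end of partner A should be the terminus with the larger coefficient. It expected C7-C6 to be shorter than O5-C1 at the transition state. The forecaster pictured the saddle point at a central position along the path. The forecaster argued that joining two molecules would add a large entropic penalty to the free-energy barrier. It reasoned that the methyl groups on both alkene carbons would raise the barrier further. The forecaster concluded with one number for that barrier, in free energy.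

Now to the saddle point itself. The calculation locates it with a single imaginary frequency of 420i cm-1, and there the reacting atoms form a ring of five atoms.

Take the carbon-carbon contact. The optimised structure has a C7-C6 distance of 2.17 Å at the transition state. The forecast of 2.20 Å for C7-C6 came out 0.03 Å too long, which counts as a hit. In the finished ring the same pair shows a C7-C6 distance of 1.54 Å at the product end of the path.

Turn to the oxygen side of the ring. The saddle point has an O5-C1 distance of 2.06 Å at the transition state. The forecast of 2.30 Å for O5-C1 came out 0.24 Å too long. The expectation that C7-C6 would be shorter than O5-C1 at the transition state did not hold. The finished ring shows an O5-C1 distance of 1.43 Å at the product end of the path.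

How much of each bond exists at that point? For this question, bond orders are Wiberg bond orders in the IAO basis and charges are IAO charges, at B3LYP-D3(BJ)/def2-SVP. The new pair stands at a bond order of 0.41 for C7-C6 at the transition state and a bond order of 0.37 for O5-C1. The bonds of the starting molecules show a bond order of 1.30 for C7-N8, a bond order of 1.46 for C6-C1 and a bond order of 1.21 for O5-N8. In terms of progress, C7-C6 has made 42% of its change in bond order, and O5-C1 has made 39% of its change in bond order. The two forming bonds have made 40% of their change in bond order on average. The blind forecast that the transition state would be central holds: this is a central transition state. The path has a single stage. The imaginary mode divides the motion as well: C7-C6 makes up 59% of the stretching of the two forming bonds in the imaginary mode, and O5-C1 makes up 41% of the stretching of the two forming bonds in the imaginary mode.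

That leaves the height of the pass, and energies need a convention. The level is ωB97M-V/def2-TZVP//B3LYP-D3(BJ)/def2-SVP in the gas phase, the energies are given in free energy (harmonic, 1 atm) and a barrier is counted from the separated molecules, unless something else is named. Reaching the saddle point means bending both molecules out of their relaxed shapes, and the electronic distortion energy of partner A at B3LYP-D3(BJ)/def2-SVP in the gas phase, 16.9 kcal/mol, is larger than that of partner B, 11.7 kcal/mol. Against this distortion stands an electronic interaction energy of -19.1 kcal/mol between the two distorted partners at the transition state at B3LYP-D3(BJ)/def2-SVP in the gas phase. For the orbitals of the pair, the gap from the HOMO of partner B to the LUMO of partner A at B3LYP-D3(BJ)/def2-SVP, 6.2 eV, is smaller than the gap from the HOMO of partner A to the LUMO of partner B at B3LYP-D3(BJ)/def2-SVP, 6.5 eV. Over the whole step the calculation has a -15.2 kcal/mol reaction energy between the separate, relaxed molecules of the two sides, in free energy (harmonic, 1 atm) at ωB97M-V/def2-TZVP//B3LYP-D3(BJ)/def2-SVP in the gas phase. For the climb itself, electronic energy gives a 9.4 kcal/mol barrier above the separated molecules, in electronic energy at B3LYP-D3(BJ)/def2-SVP in the gas phase. Keeping the structures of the saddle point and of the minima on both sides as B3LYP-D3(BJ)/def2-SVP gave them, the barrier in free energy (harmonic, 1 atm) above the separated molecules in the gas phase is 23.4 kcal/mol at B3LYP-D3(BJ)/def2-SVP, 25.3 kcal/mol at M06-2X/6-31G(d), 28.5 kcal/mol at ωB97X-D/6-311+G(d,p), 25.5 kcal/mol at ωB97X-D/def2-SVP and 28.5 kcal/mol at ωB97M-V/def2-TZVP. The blind forecast of 28.0 kcal/mol for the barrier in free energy (harmonic, 1 atm) above the separated molecules at ωB97M-V/def2-TZVP//B3LYP-D3(BJ)/def2-SVP in the gas phase came out 0.5 kcal/mol too low, which counts as a hit.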